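I start with the drawing. `C[C:3](=[O:6])/[CH:9]=[CH:1]\[O:2][CH:5]=O>>C/[C:3]([O:6][CH:5]=O)=[CH:9]/[CH:1]=[O:2]` is the hydrogen member. C5 is a formyl carbon: it carries a hydrogen, a double-bonded oxygen and O2. O2 sits on C1. C1 is double-bonded to C9, and C9 is joined to C3. C3 carries a methyl group and the ketone oxygen O6. The second member is `COc1cccc([C:5](=O)[O:2]/[CH:1]=[CH:9]\[C:3](C)=[O:6])c1`. The chain is the same, with the 3-methoxyphenyl group on C5 in place of the hydrogen.

Now the change in bonds. O6-C5 forms. O2-C5 breaks. C3-C9 rises to a double bond. C1-O2 rises to a double bond. O6-C3 drops to a single bond. C9-C1 drops to a single bond. The varied group sits right on C5, the atom that gains one bond and loses one.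

What would that group do to the barrier? The forecaster reasoned that the aryl ring would donate into the ester carbonyl in the reactant. It reasoned that this conjugation would be given up once C5 turned tetrahedral. It thought the ring would also get in the way of the methyl on C3 and the hydrogens on C1 and C9. The hydrogen on C5 should cost nothing. The forecaster concluded that the hydrogen member would have the lower barrier. It guessed a size for the gap too.

Unless something else is named, an energy here is an electronic energy at ωB97M-V/def2-TZVP on geometries from B3LYP-D3(BJ)/def2-SVP in the gas phase, and a barrier is counted from the reactant at its lowest located minimum. On the ordering of the pair, the blind forecast that the hydrogen member would have the lower barrier holds: the barrier in electronic energy above the reactant at its lowest located minimum at ωB97M-V/def2-TZVP//B3LYP-D3(BJ)/def2-SVP in the gas phase for the 3-methoxyphenyl member, 21.7 kcal/mol, is higher than that for the hydrogen member, 15.9 kcal/mol. The blind forecast of 4.0 kcal/mol for the gap by which the hydrogen member would lie below the other, both barriers taken in electronic energy above the reactant at its lowest located minimum at ωB97M-V/def2-TZVP//B3LYP-D3(BJ)/def2-SVP in the gas phase, came out 1.8 kcal/mol too small, which counts as a hit. Now the barrier itself. The barrier in electronic energy above the reactant at its lowest located minimum at ωB97M-V/def2-TZVP//B3LYP-D3(BJ)/def2-SVP in the gas phase of the 3-methoxyphenyl member lies 5.8 kcal/mol above that of the hydrogen member.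

I turn to the transition states. The group stands on C5, and C5 is where both drawn bond changes meet. I begin with the forming bond. O6-C5 at the transition state of the hydrogen member, 1.71 Å, is shorter than that bond at the transition state of the 3-methoxyphenyl member, 1.76 Å. Then the breaking bond. O2-C5 at the transition state of the 3-methoxyphenyl member, 1.76 Å, is longer than that bond at the transition state of the hydrogen member, 1.70 Å.

Now each member on its own, the hydrogen member to begin with. O6-C5 at the transition state of the hydrogen member, 1.71 Å, and O2-C5, 1.70 Å, are about the same. Then the 3-methoxyphenyl member. O6-C5 at the transition state of the 3-methoxyphenyl member, 1.76 Å, and O2-C5, 1.76 Å, are about the same.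

Lengths are settled, and I move to bonding. By bond order is meant the Wiberg bond order in the IAO basis, at B3LYP-D3(BJ)/def2-SVP. How far have the two bonds come? The mean share of their change in bond order that the two forming and breaking bonds have made at the transition state of the hydrogen member, 50%, and that at the transition state of the 3-methoxyphenyl member, 50%, are about the same. How evenly do they change? The hydrogen member shows a synchronicity of 1.00 at the transition state of the hydrogen member, and the 3-methoxyphenyl member shows a synchronicity of 0.95 at the transition state of the 3-methoxyphenyl member. Where does the saddle point sit on the path? The transition state is central in both members.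

Where does each step end? The reaction energy in electronic energy between the separate, relaxed molecules of the two sides at ωB97M-V/def2-TZVP//B3LYP-D3(BJ)/def2-SVP in the gas phase for the 3-methoxyphenyl member, 3.8 kcal/mol, is higher than that for the hydrogen member, 2.7 kcal/mol.

One last pair of barriers to read. The barrier in electronic energy above the reactant at its lowest located minimum at B3LYP-D3(BJ)/def2-SVP in the gas phase for the hydrogen member, 14.5 kcal/mol, is lower than that for the 3-methoxyphenyl member, 20.8 kcal/mol.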